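Before any number exists, what is actually on the table? The forecaster could see the structures and the list of bonds that change, along with the level and the medium; it could see no energy, no length and no charge. The step as drawn is `CC(C)/[CH:9]=[S+:6]/[O-:5].C[C:4](c1ncco1)=[CH2:8]>>CC(C)[C@H:9]1[S:6][O:5][CH2:8][C@:4]1(C)c1ncco1`. As drawn, from left to right, this step is a 1,3-dipolar cycloaddition of a sulfine (a thiocarbonyl oxide) to an alkene. Partner A is `CC(C)/[CH:9]=[S+:6]/[O-:5]`, which bears O5, S6 and C9, and partner B is `[CH2:8]=[C:4](C)c1ncco1`, which bears C4 and C8.

What can be read off the drawings alone? C9 carries the isopropyl group, C4 carries a methyl group and the oxazole ring, and C8 is a bare methylene end. C9-C4 and O5-C8 are the new bonds, and they close a ring of five atoms: C9, S6, O5, C8 and C4.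

What would someone make of this with no computer at hand? The forecaster reasoned that C9 must approach a carbon already carrying two groups. It expected C9-C4 to be the longer of the two new bonds at the transition state, and it expected O5-C8 to be the shorter. The forecaster judged that neither partner was strongly activated. It also reasoned that bringing two molecules together would carry an entropic penalty, and it reasoned from these two points to a figure for the barrier in free energy. The forecaster thought that the transition state would have both bonds partly formed and would sit midway between reactants and product.

Now the calculation, one question at a time. Is there an intermediate to reckon with? The path runs in one stage. The saddle point on that path has a single imaginary frequency of 440i cm-1. What does that motion consist of? C9-C4 makes up 41% of the stretching of the two forming bonds in the imaginary mode, and O5-C8 makes up 59% of the stretching of the two forming bonds in the imaginary mode.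

How long are the new bonds at the saddle point? Start with the bond to the substituted carbon. The optimised structure has a C9-C4 distance of 2.37 Å at the transition state, beside a C9-C4 distance of 1.57 Å at the product end of the path. The blind forecast of 2.38 Å for C9-C4 at the transition state was 0.01 Å too long, which counts as a hit. The methylene end comes next, with an O5-C8 distance of 1.94 Å, beside an O5-C8 distance of 1.42 Å at the product end of the path. The blind forecast of 2.05 Å for O5-C8 at the transition state was 0.11 Å too long, which counts as a hit.

A distance alone leaves a doubt: how much bond is present at it? That calls for a bond order. Charges are IAO charges and bond orders are Wiberg bond orders in the IAO basis, at B3LYP-D3(BJ)/def2-SVP. The two new bonds stand at a C9-C4 bond order of 0.31 at the transition state and an O5-C8 bond order of 0.46. The three other bonds among the reacting atoms carry a C9-S6 bond order of 1.34, a C4-C8 bond order of 1.38 and an S6-O5 bond order of 1.08. How far along the way does that put the new bonds? C9-C4 stands at 32% of its change in bond order, and O5-C8 stands at 46% of its change in bond order. The two forming bonds have made 39% of their change in bond order on average. The blind forecast that the transition state would be central does not hold: this is an early transition state.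

Has charge shifted on the way there? At the oxygen end of the dipole, the path runs from O5 with a charge of -0.79 e at the reactant end of the path to O5 with a charge of -0.66 e at the transition state. At the methylene end of the alkene, it runs from C8 with a charge of -0.26 e at the reactant end of the path to C8 with a charge of -0.15 e at the transition state. Which pair of frontier orbitals stands closer? The calculation places the HOMO of partner B at -6.4 eV at B3LYP-D3(BJ)/def2-SVP and the LUMO of partner A at -1.9 eV at B3LYP-D3(BJ)/def2-SVP. The gap from the HOMO of partner B to the LUMO of partner A at B3LYP-D3(BJ)/def2-SVP, 4.4 eV, is smaller than the gap from the HOMO of partner A to the LUMO of partner B at B3LYP-D3(BJ)/def2-SVP, 5.5 eV.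

That leaves the question of cost, and a cost needs a stated reference. Here it is: unless something else is named, an energy here is a free energy (harmonic, 1 atm) at ωB97X-D/def2-TZVP on geometries from B3LYP-D3(BJ)/def2-SVP in the gas phase, and a barrier is counted from the separated molecules. What does it take to bend the two molecules into their shapes at the saddle point? The electronic distortion energy of partner A at B3LYP-D3(BJ)/def2-SVP in the gas phase, 13.8 kcal/mol, is larger than that of partner B, 10.6 kcal/mol. What comes back once they interact? The 13.8 kcal/mol of electronic energy to distort partner A, the 10.6 kcal/mol of electronic energy to distort partner B and the electronic interaction energy of -17.0 kcal/mol between them add up to the barrier of 7.4 kcal/mol in electronic energy above the separated molecules at B3LYP-D3(BJ)/def2-SVP in the gas phase. And is the step worth taking at all? Between the two sides stands a reaction energy in free energy (harmonic, 1 atm) between the separate, relaxed molecules of the two sides at ωB97X-D/def2-TZVP//B3LYP-D3(BJ)/def2-SVP in the gas phase that comes to -7.8 kcal/mol. How high, finally, is the pass? The calculation arrives at a barrier of 37.7 kcal/mol in free energy (harmonic, 1 atm) above the separated molecules at ωB97X-D/def2-TZVP//B3LYP-D3(BJ)/def2-SVP in the gas phase. The blind forecast of 28.5 kcal/mol for the barrier in free energy (harmonic, 1 atm) above the separated molecules at ωB97X-D/def2-TZVP//B3LYP-D3(BJ)/def2-SVP in the gas phase was 9.2 kcal/mol too low. The path computed for this step runs through the endo saddle point, though the exo one is lower in energy. Endo and exo go by the alkene's methyl group here, and not by its aryl group.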